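The groups at the reacting atoms of this step can be read from the drawing: `C=[C:6]([C:5](O)=[O:3])[CH:4](O)O>>C=[C:6]=[C:5](O)[O:3][CH:4](O)O`. Its class: steps of two public data sets, computed anew, in which bonds between the same elements form, break and change their order in the same pattern. The reactant is an acrylic acid that carries a dihydroxymethyl group on its alpha carbon. C6 is that alpha carbon: it has a double bond to a terminal methylene and single bonds to C5 and C4. C5 is the carboxyl carbon, with a hydroxyl group and a double bond to O3. C4 is the carbon of the dihydroxymethyl group; besides its bond to C6, it bears one hydrogen and two hydroxyl groups. O3 is the one oxygen among the four reacting atoms, and its sole bond is the double bond to C5. C4 and O3 are unbonded in the reactant and are linked through C6 and C5.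

In this step, C4 passes from carbon to oxygen. The C4-C6 bond breaks and the C4-O3 bond forms. C5-O3 drops to a single bond, and C5-C6 rises to a double bond. At the saddle point, the reacting atoms C4, O3, C5 and C6 form a ring of four atoms. No hydrogen changes place in this step.

The product is new in two places: an allene unit, with C6 double-bonded to both the methylene carbon and C5, and an oxygen link from C5 through O3 to C4. C5 now bears a hydroxyl group and O3, and C4 now bears three oxygens and its hydrogen.

Geometries from B3LYP-D3(BJ)/def2-SVP; on them electronic energies in the gas phase, barriers from the minimum at the reactant end of the path. From M06-2X/def2-TZVP to ωB97M-V/def2-TZVP this step's barrier goes from 77.5 kcal/mol to 76.1 kcal/mol: by -1.4 kcal/mol. The 241 steps of its class computed alike show -0.4 kcal/mol in the median for that change, eight of ten between -1.3 kcal/mol and +0.7 kcal/mol: this step lies under the lower end of that span. A small median move, -0.4 kcal/mol: what counts on a next step of this class computed alike is the allowance, 1.1 kcal/mol around the barrier at M06-2X/def2-TZVP with the median added: it held in eight of ten or more of these steps. On this step itself 77.5 kcal/mol with the median added gives 77.1 kcal/mol, 1.0 kcal/mol from the 76.1 kcal/mol at ωB97M-V/def2-TZVP: within that allowance; the allowance is the longer of the span's two sides, so a step beyond the span's nearer end can still lie within the allowance; without the median added the miss is 1.4 kcal/mol; this step is one of the 241 steps counted.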